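`C[S@:1](=[O:4])[CH2:9][CH2:5]c1cccc(Cl)c1>>C[S:1][OH:4].Clc1cccc([CH:5]=[CH2:9])c1`

`COc1ccccc1[CH2:5][CH2:9][S@@:1](C)=[O:4]>>COc1ccccc1[CH:5]=[CH2:9].C[S:1][OH:4]`

As drawn, from left to right, either reaction is a sulfoxide syn elimination.

The 3-chlorophenyl member and the 2-methoxyphenyl member differ in a single group, the aryl ring on C5: in the 3-chlorophenyl member that ring has a chlorine atom meta to C5, and in the 2-methoxyphenyl member it has a methoxy group ortho to C5. Each reactant is a methyl sulfoxide: S1 carries a methyl group and the oxygen O4, and its third substituent is a two-carbon chain, in which C9 is bonded to S1 and C5 is bonded to C9, to H5 and to the aryl ring. In both reactions the bond H5-O4 forms, H5-C5 breaks and C9-S1 breaks; C5-C9 rises to a double bond and S1-O4 drops to a single bond. The ring is attached directly to C5, a reacting atom; the chlorine atom and the methoxy group stand on the ring, further off. Each reaction gives two products. One is a small sulfur compound common to both, in which S1 holds the methyl group and O4, and O4 holds the former H5. The other is a styrene, with the aryl ring on C5 and C9 as the methylene end of the vinyl group.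

Electronic energy and the level B3LYP-D3(BJ)/def2-SVP hold for every barrier here; the geometries come from the gas phase for both media; a barrier means, for both members, the height above the reactant at its lowest located minimum; no lower barrier is named where the two lie within 1.0 kcal/mol. In the gas phase the barrier is 23.5 kcal/mol for the 3-chlorophenyl member and 25.2 kcal/mol for the 2-methoxyphenyl member, a gap of 1.7 kcal/mol with the 3-chlorophenyl member as the lower. The 3-chlorophenyl member's barrier stands at 23.9 kcal/mol and the 2-methoxyphenyl member's at 26.1 kcal/mol in a conductor-like polarizable continuum model of toluene: the 3-chlorophenyl member has the lower one, by 2.2 kcal/mol. Between the gas phase and the conductor-like model of toluene the two barriers move by +0.4 kcal/mol (the 3-chlorophenyl member) and +0.9 kcal/mol (the 2-methoxyphenyl member); the 2-methoxyphenyl member's barrier less the 3-chlorophenyl member's makes a gap of +1.7 kcal/mol before the change and of +2.2 kcal/mol after, a move of 0.5 kcal/mol. Over 74 counted pairs, made of 69 reactions of this class, the sizes of the moves have these medians: 1.0 kcal/mol for a barrier, 0.3 kcal/mol for a gap; for eight of ten gaps the move is 0.8 kcal/mol or less; 59 of the pairs have a gap that is called in the gas phase: in the conductor-like model of toluene the order is kept in 54 of these, turned round in none and too close to call in 5; this pair is among those counted. When a further pair of the class is taken up, carry the gap over from the gas phase to the conductor-like model of toluene unchanged and allow 0.8 kcal/mol, which covers eight cases of ten; the barriers themselves move at least twice as far: 1.0 kcal/mol in the median against 0.3 kcal/mol; these numbers leave aside how near the continuum model comes to the truth. This pair's own move of the gap, 0.5 kcal/mol, lies within the 0.8 kcal/mol of eight in ten; the 3-chlorophenyl member has the lower barrier in the gas phase and in the conductor-like model of toluene alike: the order holds.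

How often such an estimate holds was counted on some computed cases of the class; for further cases it may hold less often.

The gas-phase barriers are better taken from ωB97M-V/def2-TZVP, which on the same geometries gives 33.8 kcal/mol for the 3-chlorophenyl member and 36.6 kcal/mol for the 2-methoxyphenyl member.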